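`CC(C)/[CH:9]=[S+:6]/[O-:7].CNC(=O)[CH:2]=[CH2:5]`

The ring of atoms in which the bonds change has five members, C9, S6, O7, C5 and C2, in the reaction `CC(C)/[CH:9]=[S+:6]/[O-:7].CNC(=O)[CH:2]=[CH2:5]>>CNC(=O)[C@@H:2]1[C@@H:9](C(C)C)[S:6][O:7][CH2:5]1`. The step drawn here, read from left to right, is a 1,3-dipolar cycloaddition of a sulfine (a thiocarbonyl oxide) to an alkene. In `CC(C)/[CH:9]=[S+:6]/[O-:7]`, C9 carries the isopropyl group and one hydrogen and is doubly bonded to S6; S6 bears the formal positive charge and O7, bonded to S6, the formal negative charge. In `[CH2:5]=[CH:2]C(=O)NC`, C2 carries the methylamide group and is doubly bonded to C5, a methylene end. The drawing fixes which atoms meet: C2 joins C9, and C5 joins O7. Two bonds form, C9-C2 and O7-C5, while C9-S6 and C2-C5 each drop to a single bond. The atoms S6 and O7 remain joined, as do C9 and S6, and C2 and C5, so no bond breaks in the drawing. In `CNC(=O)[C@H:2]1[CH2:5][O:7][S:6][C@@H:9]1C(C)C`, a five-membered ring runs from C2 through C9, S6, O7 and C5 back to C2, with the isopropyl group on C9 and the methylamide group on C2. The formal charges are gone, and C2 and C9 are now stereocentres. Both substituents stay outside the bond changes as drawn. The transition state treated in the calculation is the exo one, with the amide carbonyl group s-trans to the C2-C5 double bond.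

To follow the path from the reactant end, two distances serve: C9-C2 and O7-C5. Unless something else is named, an energy here is an electronic energy at B3LYP-D3(BJ)/def2-SVP in the gas phase, and a barrier is counted from the complex of the two partners. The bond orders are of Wiberg's kind, in the IAO basis. In the calculation, at 26% of the stretch of the path in which the bonds change the electronic energy at B3LYP-D3(BJ)/def2-SVP in the gas phase is 11.6 kcal/mol above the complex of the two partners, with C9-C2 at 2.55 Å (bond order 0.11), O7-C5 at 2.32 Å (0.15). Where along this stretch does the transition state lie? The transition state lies at 51% of the stretch of the path in which the bonds change, and judged by how far the bond changes have come, the transition state is early. How high does it stand? The calculation gives a 16.3 kcal/mol barrier in electronic energy above the complex of the two partners at B3LYP-D3(BJ)/def2-SVP in the gas phase, and beside it stands a 24.0 kcal/mol barrier in electronic energy above the complex of the two partners at ωB97M-V/def2-TZVP//B3LYP-D3(BJ)/def2-SVP in the gas phase. Do C9-C2 and O7-C5 change together or one after the other? Along the path the bonds change in one stage. C9-C2 is half changed at 61% of the stretch of the path in which the bonds change, and O7-C5 is half changed at 57% of that stretch.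

The atoms to look at next are C9, C2, O7 and C5. On the computed path, at 73% of the stretch of the path in which the bonds change the electronic energy at B3LYP-D3(BJ)/def2-SVP in the gas phase is 7.5 kcal/mol above the complex of the two partners, with C9-C2 at 2.04 Å (bond order 0.66), O7-C5 at 1.76 Å (0.73). The point at 73% of that stretch is not the path's end: its energy stands 43.0 kcal/mol above the minimum at the product end of the path. The step as drawn has a -35.5 kcal/mol reaction energy in electronic energy between the minima at the two ends of the path at B3LYP-D3(BJ)/def2-SVP in the gas phase. A basis as small as def2-SVP describes oxidised sulfur poorly. This step's reaction energy is better taken from ωB97M-V/def2-TZVP, which on the same geometries gives -29.7 kcal/mol.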